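`C[N+:5]([B-:8](F)(F)[CH2:7][C:2](c1ccccc1Cl)=[CH2:4])=[CH2:1]>>C[N:5]([B:8](F)F)[CH2:1][CH2:4][C:2](c1ccccc1Cl)=[CH2:7]`

`C[N+:5]([B-:8](F)(F)[CH2:7][C:2](c1cccc(C#N)c1)=[CH2:4])=[CH2:1]>>C[N:5]([B:8](F)F)[CH2:1][CH2:4][C:2](c1cccc(C#N)c1)=[CH2:7]`

As drawn, from left to right, either reaction is a transfer of the allyl group from boron to the imine carbon within the adduct of an allylborane with an imine, over a ring of six, giving an aminoborane.

The single change between the two structures lies in the aryl group on C2: the 2-chlorophenyl member carries a chlorine on the ring carbon adjacent to the one bonded to C2, and the 3-cyanophenyl member carries a cyano group on a ring carbon two bonds from that point of attachment. Each substituent stands on the aryl ring, outside the reacting atoms. C2 is bonded to C4 and C7, and the aryl ring sits on this atom, next to both of the carbons at which a bond forms or breaks. C2 itself keeps its three neighbours from one end of the reaction to the other.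

Apart from the aryl group, the two reactants are identical. In each, N5 bears a methyl group, is double-bonded to the methylene carbon C1, is bonded to B8, and carries the formal positive charge. B8 carries the formal negative charge and two fluorines, and its fourth bond goes to C7, the methylene carbon of the allyl group, in which C2 is double-bonded to the terminal methylene carbon C4. In both reactions C4-C1 forms and C7-B8 breaks. C4-C2 drops to a single bond, C2-C7 rises to a double bond, and N5-C1 drops to a single bond. Each product is a neutral aminoborane: N5 bears the methyl group, a difluoroboryl group and the chain through C1 and C4 to C2, which holds the aryl group and a double bond to the methylene carbon C7.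

No lower barrier is named where the two lie within 1.0 kcal/mol; the level and the medium stay the same throughout: B3LYP-D3(BJ)/def2-SVP, in the gas phase; both kinds of energy rest on the geometries computed at B3LYP-D3(BJ)/def2-SVP, and the harmonic frequencies are computed there too; a barrier means, for both members, the height above the reactant at its lowest located minimum; for the free energies every molecule counts as an ideal gas at 1 atm and 298.15 K. Each member's transition state is a boat; the chair paths are not compared here.

For the 2-chlorophenyl member the barrier in electronic energy is 15.1 kcal/mol, for the 3-cyanophenyl member it is 13.6 kcal/mol: the 3-cyanophenyl member has the lower barrier, by 1.5 kcal/mol.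

The barriers in free energy are 16.1 kcal/mol for the 2-chlorophenyl member and 14.8 kcal/mol for the 3-cyanophenyl member; between the two lies a gap of 1.3 kcal/mol, the 3-cyanophenyl member being the lower.

Between electronic energy and free energy the two barriers move by +1.0 kcal/mol (the 2-chlorophenyl member) and +1.2 kcal/mol (the 3-cyanophenyl member); with its sign, as the 3-cyanophenyl member's barrier less the 2-chlorophenyl member's, the gap reads -1.5 kcal/mol and then -1.3 kcal/mol: a move of 0.2 kcal/mol.

Across 101 counted pairs of 97 reactions in this class, a barrier's move has a median size of 1.6 kcal/mol, a gap's move one of 0.3 kcal/mol, and eight of ten gaps move by no more than 0.7 kcal/mol; where the gap is called in electronic energy, in 71 pairs, the order holds in free energy in 64, turns in none and is too close to call in 7; the count takes in this pair too.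

When a further pair of the class is taken up, the gap in electronic energy stands for the gap in free energy, give or take 0.7 kcal/mol in eight cases of ten; a single barrier is another matter: its median move, 1.6 kcal/mol, is at least twice the gap's, 0.3 kcal/mol; none of these numbers says how accurate the harmonic treatment is.

The gap of this pair moves by 0.2 kcal/mol, which lies within the 0.7 kcal/mol that covers eight cases of ten; the order of the two holds, with the 3-cyanophenyl member the lower in electronic energy as in free energy.

How often such an estimate holds was counted on some computed cases of the class; for further cases it may hold less often.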